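`CO[C@H:7]1[CH2:2][C:8](c2ccccc2)=[N:3]1`

At the saddle point of this step, how far apart do C2 and C7 stand? The reaction as drawn is `CO[C@H:7]1[CH2:2][C:8](c2ccccc2)=[N:3]1>>CO/[CH:7]=[N:3]/[C:8](c1ccccc1)=[CH2:2]`. As drawn, from left to right, this step is a four-electron ring opening of a 1-azetine.

The reactant contains a four-membered ring, drawn with one carbon-nitrogen double bond. Its members are C7, C2, C8 and N3. C7 carries the methoxy group and one hydrogen and is singly bonded to N3. C8 carries the phenyl group and the double bond to N3. C2 is a methylene linking C7 and C8. In the product the ring is gone, and an open chain runs from C7 through N3 and C8 to a methylene end at C2. One bond breaks, C2-C7. C2-C8 rises to a double bond, N3-C7 rises to a double bond, and C8-N3 drops to a single bond. The methoxy group thus stands on one end of the breaking bond, and the phenyl group stands on a carbon whose two ring bonds both change.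

Three matters are open from the drawing alone. How far has each of these bonds come at the saddle point? Which end of the breaking bond takes up electrons? Where between reactant and product does the saddle point lie?

Bond orders are Wiberg bond orders in the IAO basis and charges are IAO charges, at B3LYP-D3(BJ)/def2-SVP. The calculation has C2-C7 measuring 1.57 Å at the reactant end of the path and C2-C7 measuring 2.05 Å at the transition state. At that saddle point the breaking bond retains C2-C7 with a bond order of 0.53, and C2-C7 stands at 46% of its change in bond order. The three remaining bonds appear there as C2-C8 with a bond order of 1.28, N3-C7 with a bond order of 1.24 and C8-N3 with a bond order of 1.50.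

Now the two ends of the breaking bond. The methylene end has C2 with a charge of -0.32 e at the reactant end of the path and C2 with a charge of -0.40 e at the transition state. The methoxy-bearing end has C7 with a charge of 0.21 e at the reactant end of the path and C7 with a charge of 0.23 e at the transition state.

As for its place on the path, the transition state is central, and along the path the bonds change in one stage.

How high is the climb to this point, and where does the step end? For the energies, unless something else is named, an energy here is a free energy (harmonic, 1 atm) at ωB97M-V/def2-TZVP on geometries from B3LYP-D3(BJ)/def2-SVP in the gas phase, and a barrier is counted from the reactant at its lowest located minimum. The step requires a barrier of 24.1 kcal/mol in free energy (harmonic, 1 atm) above the reactant at its lowest located minimum at ωB97M-V/def2-TZVP//B3LYP-D3(BJ)/def2-SVP in the gas phase. It closes with a reaction energy of -10.1 kcal/mol in free energy (harmonic, 1 atm) between the separate, relaxed molecules of the two sides at ωB97M-V/def2-TZVP//B3LYP-D3(BJ)/def2-SVP in the gas phase.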